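`N#CC[C:8]#[N+:3][S-:9].CO/[CH:6]=[CH:2]/C=O`

Start with what the drawing shows. The alkene `CO/[CH:6]=[CH:2]/C=O` carries a methoxy group on C6 and an aldehyde on C2, and it is the same in both reactions. Its partner is a chain of three atoms: C8 is triple-bonded to N3, which bears a formal positive charge, and N3 is joined to S9, which bears a formal negative charge. Two bonds form, C8-C2 and S9-C6. The group that differs sits directly on C8, one of the atoms that takes a new bond. The cyanomethyl member starts from `N#CC[C:8]#[N+:3][S-:9]` and the difluoromethyl member from `FC(F)[C:8]#[N+:3][S-:9]`. In the cyanomethyl group a methylene stands between C8 and the cyano group; in the difluoromethyl group both fluorines sit on the carbon attached to C8.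

From these structures the forecaster reasoned that the sulfur-bearing partner would act as the electron donor and the alkene as the acceptor. It expected anything pulling electrons out of that partner to slow the addition. The forecaster judged that the two fluorines would pull harder on C8 than the cyano group behind its spacer. It expected the cyanomethyl member to reach the transition state more easily. It also expected a moderate gap since both groups would act through the same mechanism.

Barriers are counted from the separated molecules; unless something else is named they are given in electronic energy, in the gas phase, at ωB97M-V/def2-TZVP//B3LYP-D3(BJ)/def2-SVP. On the order of the two members, the blind forecast that the cyanomethyl member would have the lower barrier holds: the barrier in electronic energy above the separated molecules at ωB97M-V/def2-TZVP//B3LYP-D3(BJ)/def2-SVP in the gas phase for the difluoromethyl member, 4.0 kcal/mol, is higher than that for the cyanomethyl member, 2.6 kcal/mol. The blind forecast of 1.2 kcal/mol for the gap by which the cyanomethyl member would lie below the other, both barriers taken in electronic energy above the separated molecules at ωB97M-V/def2-TZVP//B3LYP-D3(BJ)/def2-SVP in the gas phase, came out 0.2 kcal/mol too small, which counts as a hit. Going from the cyanomethyl group to the difluoromethyl group on C8, the barrier in electronic energy above the separated molecules at ωB97M-V/def2-TZVP//B3LYP-D3(BJ)/def2-SVP in the gas phase of the difluoromethyl member lies 1.4 kcal/mol above that of the cyanomethyl member.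

Now to the two transition states. Charges are IAO charges and bond orders are Wiberg bond orders in the IAO basis, at B3LYP-D3(BJ)/def2-SVP. The atom to ask about is C8, the one carrying the group that was changed: the charge on C8 at the transition state of the cyanomethyl member, 0.14 e, is more positive than that at the transition state of the difluoromethyl member, 0.09 e. Across the rest of the reacting centre, the two members are about the same in the mean share of their change in bond order that the two forming bonds have made, the charge on S9, the charge on C2, the charge on C6 and the synchronicity, all at the transition state. As for the position along the path, the transition state is early in both members. The step ends at the ring products `CO[C@@H]1SN=C(CC#N)[C@H]1C=O` and `CO[C@@H]1SN=C(C(F)F)[C@H]1C=O`, and the reaction energy in electronic energy between the separate, relaxed molecules of the two sides at ωB97M-V/def2-TZVP//B3LYP-D3(BJ)/def2-SVP in the gas phase for the difluoromethyl member, -51.5 kcal/mol, is lower than that for the cyanomethyl member, -49.6 kcal/mol. For the energies at the level of the geometries themselves, the barrier in electronic energy above the separated molecules at B3LYP-D3(BJ)/def2-SVP in the gas phase for the cyanomethyl member, -2.3 kcal/mol, is lower than that for the difluoromethyl member, -0.7 kcal/mol.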